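Start with what is drawn. The reactant `CN[C:8](=O)[CH2:9][C:1](=[O:5])[NH:4]N` is a short chain with a methylene, C9, in the middle and a carbonyl carbon on either side of it. One of these, C8, carries a methylamino group and its own oxygen. The other, C1, carries O5 and the nitrogen N4, and N4 in turn bears a hydrogen and a terminal amino group. The products are `[CH2:9]=[C:1]=[O:5]` and `CN[C:8](=O)[NH:4]N`. To get there, N4-C8 forms, C9-C8 breaks and N4-C1 breaks. No hydrogen changes its place. The four atoms N4, C1, C9 and C8 make up the ring of the transition state, and the unit of C9, C1 and O5 leaves as the small product while C8 ends up bonded to N4.

What would one expect from the drawing alone? The forecaster reasoned that N4 should be a poor attacking atom because its lone pair is shared with the carbonyl at C1. It reasoned that C8 should be a reluctant partner because its own nitrogen deactivates it. The forecaster thought that the departing methylene would be stabilised only once the cumulated double bonds of the small product close. The forecaster also judged that a forming bond and two breaking bonds in one small ring should be costly, so it expected a barrier above that of ordinary eliminations by hydrogen transfer. On the sequence, the forecaster pictured the attack on C8 and the loss of C9-C8 as one acyl transfer, and it expected N4-C1 to be kept until C9 had taken on double-bond character. The forecaster concluded that C9-C8 would change before N4-C1 and that the path would run in two stages through one saddle point. It expected that saddle point to be central between the two ends.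

Now the path itself. Two conventions come in here: unless something else is named, an energy here is an electronic energy at B3LYP-D3(BJ)/def2-SVP in the gas phase, and a barrier is counted from the minimum at the reactant end of the path. Further, by bond order is meant the Wiberg bond order in the IAO basis, by charge the IAO charge.

At the reactant end of the stretch, the thing to look at is the distance across the ring from N4 to C8, set beside the two bonds that are to go. The calculation gives this standing of the atoms: 1% into the stretch of the path in which the bonds change, the electronic energy at B3LYP-D3(BJ)/def2-SVP in the gas phase stands at 31.7 kcal/mol above the minimum at the reactant end of the path; N4-C8 is 2.30 Å long (bond order 0.06), C9-C8 is 1.58 Å long (0.92), N4-C1 is 1.39 Å long (1.11).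

How high is the top? The calculation gives a barrier of 70.8 kcal/mol in electronic energy above the minimum at the reactant end of the path at B3LYP-D3(BJ)/def2-SVP in the gas phase. Beside it, on the same geometry, stands a barrier of 71.5 kcal/mol in electronic energy above the minimum at the reactant end of the path at ωB97M-V/def2-TZVP//B3LYP-D3(BJ)/def2-SVP in the gas phase. On the height: the blind forecast of 52.0 kcal/mol for the barrier in electronic energy above the minimum at the reactant end of the path at B3LYP-D3(BJ)/def2-SVP in the gas phase came out 18.8 kcal/mol too low.

Where on the stretch does the top lie? By the calculation, the transition state lies at 35% of the stretch of the path in which the bonds change. On the position: the blind forecast that the transition state would be central holds: judged by how far the bond changes have come, the transition state is central.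

Next comes the product end, where the same three contacts are worth reading again, now with C8 attached to N4 and the small fragment on its way out. According to the calculation, 99% into the stretch of the path in which the bonds change, the electronic energy at B3LYP-D3(BJ)/def2-SVP in the gas phase stands at 36.5 kcal/mol above the minimum at the reactant end of the path; N4-C8 is 1.40 Å long (bond order 1.06), C9-C8 is 3.04 Å long (0.00), N4-C1 is 2.31 Å long (0.12).

That leaves the two questions of timing. On the sequence of the two breaking bonds: the blind forecast that C9-C8 would change before N4-C1 along the path stays open: the calculation does not settle it. On the number of stages: the forecast that the path would run in two stages does not hold: along the path the bonds change in one stage.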